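What does it take for a methyl group to hop from one carbon to another across a nitrogen, and how high is the barrier?

Let us begin with what the forecaster could see, and what not. It had the two structures, the bonds that change, the level of theory and the medium; it had no number from the calculation. Here is the reaction as drawn: `[H]/N=[C:6](\[N:8]=[C:2]=C)[CH3:1]>>C=[C:2]([N:8]=[C:6]=N)[CH3:1]`.

Read the left side slowly. C1 is a methyl carbon standing on C6. C6 also carries a doubly bonded nitrogen with its hydrogen, and it holds N8 by a single bond. N8 is doubly bonded to C2, and C2 is doubly bonded to a methylene end. On the right side, C1 stands on C2, which keeps the methylene end and holds N8 by a single bond. C6 now sits between two nitrogens, with a double bond to each. So C1-C6 breaks and C1-C2 forms, while C6-N8 rises to a double bond and N8-C2 drops to a single bond.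

From these structures the forecaster reasoned that the methyl group had no lone pair and no pi system to assist its own migration. It reasoned that the migrating carbon would have to travel as a bridge, with partial bonds to both ends. The forecaster expected C1, C6, N8 and C2 to make a four-membered arrangement with poor overlap at both ends. The forecaster thought that the electrophilic C2 would help by accepting the migrating carbon. Even so, the forecaster expected a costly step, with the barrier above the range of easy thermal steps.

For the transition state, the forecaster expected the methyl group close to midway between C6 and C2, with both partial bonds stretched. It expected the forming C1-C2 to be slightly longer than the breaking C1-C6. The difference should be small, and the forecaster concluded that the transition state would be central.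

Now to the calculation. What follows is electronic energy at ωB97M-V/def2-TZVP on geometries from B3LYP-D3(BJ)/def2-SVP in the gas phase wherever nothing else is named, with each barrier counted from the minimum at the reactant end of the path. The path has a single stage, and its transition state carries a single imaginary frequency of 970i cm-1. For the methyl shift the calculation arrives at a barrier of 83.5 kcal/mol in electronic energy above the minimum at the reactant end of the path at ωB97M-V/def2-TZVP//B3LYP-D3(BJ)/def2-SVP in the gas phase. The blind forecast of 40.0 kcal/mol for the barrier in electronic energy above the minimum at the reactant end of the path at ωB97M-V/def2-TZVP//B3LYP-D3(BJ)/def2-SVP in the gas phase came out 43.5 kcal/mol too low. The same path carries a reaction energy of -10.0 kcal/mol in electronic energy between the minima at the two ends of the path at ωB97M-V/def2-TZVP//B3LYP-D3(BJ)/def2-SVP in the gas phase.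

Turn now to the two bonds that hold the methyl group. The bond that breaks runs from C1-C6 measuring 1.50 Å at the reactant end of the path to C1-C6 measuring 1.87 Å at the transition state. The forecast of 2.00 Å for C1-C6 came out 0.13 Å too long, which counts as a hit. The bond that forms runs back from C1-C2 measuring 1.51 Å at the product end of the path to C1-C2 measuring 1.90 Å at the transition state. The forecast of 2.10 Å for C1-C2 came out 0.20 Å too long.

What about the electrons along the way? For what comes next, charges are IAO charges and bond orders are Wiberg bond orders in the IAO basis, at B3LYP-D3(BJ)/def2-SVP. On the migrating methyl the calculation pairs C1 with a charge of -0.42 e at the reactant end of the path with C1 with a charge of -0.52 e at the transition state. The carbon it departs from pairs C6 with a charge of 0.27 e at the reactant end of the path with C6 with a charge of 0.37 e at the transition state.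

How far have the bonds come at the top of the climb? The two bonds to the methyl group show C1-C2 with a bond order of 0.46 and C1-C6 with a bond order of 0.51. Around N8 the same structure has C6-N8 with a bond order of 1.28 and N8-C2 with a bond order of 1.35. Counted as progress, C1-C2 stands at 45% of its change in bond order, and C1-C6 stands at 50% of its change in bond order. The two forming and breaking bonds have made 47% of their change in bond order on average. The blind forecast that the transition state would be central holds: this is a central transition state.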